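The bonds that have to be made carry their atom labels in the drawn reaction, `CC(=O)[N-:2]/[N+:7](C)=[N:8]/C.C/[CH:1]=[CH:5]/OC(F)(F)F>>CC(=O)[N:2]1[N:7](C)[N:8](C)[C@@H:5](OC(F)(F)F)[C@@H:1]1C`: N8-C5 and N2-C1 form. The step drawn here, read from left to right, is a 1,3-dipolar cycloaddition of an azimine to an alkene.

What is the dipole? The molecule `C/[N:8]=[N+:7](\C)[N-:2]C(C)=O` holds a chain of three nitrogens, N2, N7 and N8. N2 carries the negative formal charge and an acetyl group. N7, in the middle, carries the positive formal charge and a methyl group. N8, joined to N7 by a double bond, carries another methyl group.

What is the alkene? In `C/[CH:1]=[CH:5]/OC(F)(F)F` the double bond joins C1 and C5. C1 bears a methyl group and a hydrogen, C5 a trifluoromethoxy group and a hydrogen, and the two groups are drawn trans across the double bond.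

What do the new bonds join? N8-C5 ties the methyl-bearing end nitrogen to the carbon with the oxygen substituent, and N2-C1 ties the acetyl-bearing nitrogen to the carbon with the methyl group.

What becomes of the double bonds? N8-N7 drops to a single bond, and C5-C1 drops to a single bond. The formal charges on N2 and N7 are gone in the product.

What is the product? The molecule `CC(=O)[N:2]1[C@@H:1](C)[C@H:5](OC(F)(F)F)[N:8](C)[N:7]1C` has a five-membered ring of three nitrogens and two carbons, in which C5 and C1 are stereocentres. The transition state of this step has exo shape, the reference group being the methyl group on C1.

The structures are the gas-phase ones throughout, and a solvent model is laid on them in single-point calculations; a barrier is counted from the separated molecules; every barrier here is an electronic energy at B3LYP-D3(BJ)/def2-SVP. This step has a barrier of 4.7 kcal/mol in the gas phase and one of 9.6 kcal/mol in a conductor-like polarizable continuum model of acetonitrile: a change of +4.9 kcal/mol. Across the 203 steps counted in this class, this change of medium moves the barrier by +4.1 kcal/mol in the median; +1.7 kcal/mol to +6.3 kcal/mol covers eight of ten steps; this step, itself counted, lies within that span. Turning to a further step of this class, the barrier in the gas phase plus 4.1 kcal/mol serves as the estimate of the one in the conductor-like model of acetonitrile, the margin being 2.4 kcal/mol, the span's greatest distance from the median; the margin tells how well the one medium's barrier can stand in for the other's, nothing on the continuum model's accuracy; the margin of this class is larger than half of its median shift (2.4 kcal/mol against 4.1 kcal/mol): in eight of ten counted steps the barrier shifts the same way, by +1.7 kcal/mol at one end and +6.3 kcal/mol at the other. With this step's own numbers the rule reads 4.7 kcal/mol plus 4.1 kcal/mol, or 8.8 kcal/mol; in the conductor-like model of acetonitrile the calculation finds 9.6 kcal/mol; the gap, 0.8 kcal/mol, lies inside the margin; with nothing added the gap would be 4.9 kcal/mol. With the geometries unchanged, a better level, ωB97M-V/def2-TZVP, gives this step a gas-phase barrier of 12.1 kcal/mol.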